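`COc1cccc(/[CH:9]=[N+:3](/C)[O-:7])c1.C[C:5]#[C:8]Br`

The ring in which the bonds change holds five atoms at the saddle point, C9, N3, O7, C5 and C8, and these atoms come from the two molecules of this reaction: `COc1cccc(/[CH:9]=[N+:3](/C)[O-:7])c1.C[C:5]#[C:8]Br>>COc1cccc([C@@H:9]2[N:3](C)[O:7][C:5](C)=[C:8]2Br)c1`. As drawn, from left to right, this step is a 1,3-dipolar cycloaddition of a nitrone to an alkyne.

In the nitrone `COc1cccc(/[CH:9]=[N+:3](/C)[O-:7])c1`, C9 carries a hydrogen and a benzene ring with a methoxy group, and a double bond joins C9 to N3. N3 bears a methyl group and a formal positive charge, and O7 bears a formal negative charge. In the alkyne `C[C:5]#[C:8]Br`, a triple bond joins C8 to C5. C8 carries the bromine atom and C5 carries a methyl group.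

The drawing fixes which ends meet. C9 bonds to C8, the bromine-bearing carbon, and O7 bonds to C5, the methyl-bearing carbon. Two bonds form, C9-C8 and O7-C5, and C9-N3 drops to a single bond. C8-C5 is a triple bond on the left and a double bond on the right. The product `COc1cccc([C@H:9]2[C:8](Br)=[C:5](C)[O:7][N:3]2C)c1` contains a ring of five atoms, with N3 bonded to O7 and still carrying its methyl group, and with the bromine atom still on C8.

The saddle point and the minima on both sides were optimised at B3LYP-D3(BJ)/def2-SVP, and every other level named here is a single point on those geometries. How high is the barrier at each level, and what reaction energy does each level give? Here the level is B3LYP-D3(BJ)/def2-SVP in the gas phase, energies are told in electronic energy and a barrier is measured from the separated molecules, save where something else is named.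

The optimised structures carry a barrier of 9.8 kcal/mol in electronic energy above the separated molecules at B3LYP-D3(BJ)/def2-SVP in the gas phase. The single points open with a barrier of 20.1 kcal/mol in electronic energy above the separated molecules at B3LYP/def2-SVP//B3LYP-D3(BJ)/def2-SVP in the gas phase. The next single point yields a barrier of 11.8 kcal/mol in electronic energy above the separated molecules at M06-2X/6-31G(d)//B3LYP-D3(BJ)/def2-SVP in the gas phase. Another basis set under that same name brings a barrier of 17.0 kcal/mol in electronic energy above the separated molecules at M06-2X/def2-TZVP//B3LYP-D3(BJ)/def2-SVP in the gas phase. The remaining single point closes the series with a barrier of 13.4 kcal/mol in electronic energy above the separated molecules at PBE0-D3(BJ)/def2-TZVP//B3LYP-D3(BJ)/def2-SVP in the gas phase.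

Now the two sides of the step. The level of the optimisation has a reaction energy that comes to -48.8 kcal/mol in electronic energy between the separate, relaxed molecules of the two sides at B3LYP-D3(BJ)/def2-SVP in the gas phase. The single points begin with a reaction energy that comes to -39.8 kcal/mol in electronic energy between the separate, relaxed molecules of the two sides at B3LYP/def2-SVP//B3LYP-D3(BJ)/def2-SVP in the gas phase. The next one yields a reaction energy that comes to -55.6 kcal/mol in electronic energy between the separate, relaxed molecules of the two sides at M06-2X/6-31G(d)//B3LYP-D3(BJ)/def2-SVP in the gas phase. Its partner with the other basis set brings a reaction energy that comes to -47.5 kcal/mol in electronic energy between the separate, relaxed molecules of the two sides at M06-2X/def2-TZVP//B3LYP-D3(BJ)/def2-SVP in the gas phase. The series closes with a reaction energy that comes to -50.6 kcal/mol in electronic energy between the separate, relaxed molecules of the two sides at PBE0-D3(BJ)/def2-TZVP//B3LYP-D3(BJ)/def2-SVP in the gas phase.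

How far does each barrier lie from the one at the level of the optimisation? For the dispersion term alone, at B3LYP-D3(BJ)/def2-SVP, in electronic energy, the D3(BJ) dispersion term lowers the barrier, counted from the separated molecules, by 10.3 kcal/mol. For the next level in the series, from B3LYP-D3(BJ)/def2-SVP to M06-2X/6-31G(d)//B3LYP-D3(BJ)/def2-SVP the barrier, counted from the separated molecules, rises by 2.0 kcal/mol; both barriers are in electronic energy in the gas phase. With the other basis set, from B3LYP-D3(BJ)/def2-SVP to M06-2X/def2-TZVP//B3LYP-D3(BJ)/def2-SVP the barrier, counted from the separated molecules, rises by 7.2 kcal/mol; both barriers are in electronic energy in the gas phase. For the remaining level, from B3LYP-D3(BJ)/def2-SVP to PBE0-D3(BJ)/def2-TZVP//B3LYP-D3(BJ)/def2-SVP the barrier, counted from the separated molecules, rises by 3.6 kcal/mol; both barriers are in electronic energy in the gas phase.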